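Let us begin with what the forecaster had on the board: the two structures, the bonds that change, the level, the medium and the questions asked. It had no number from the calculation in view. We write the step out for ourselves: `Clc1ccc(/[CH:9]=[S+:4]/[O-:5])cc1.C1CC1[C:8]#[CH:7]>>Clc1ccc([C@@H:9]2[S:4][O:5][CH:7]=[C:8]2C2CC2)cc1`. The step drawn here, read from left to right, is a 1,3-dipolar cycloaddition of a sulfine (a thiocarbonyl oxide) to an alkyne. Partner A is `[O-:5]/[S+:4]=[CH:9]/c1ccc(Cl)cc1`, which bears S4, O5 and C9, and partner B is `[CH:7]#[C:8]C1CC1`, which bears C7 and C8.

What can we read off the drawing? C9 carries the chlorophenyl ring and is joined to S4, and S4 is joined to O5. In the drawing S4 carries a formal positive charge and O5 a formal negative one. The alkyne has an internal carbon, C8, bearing the cyclopropyl group, and a terminal carbon, C7, with its hydrogen. Two bonds form, C9-C8 and O5-C7, and the product ring has five atoms: C9, S4, O5, C7 and C8. C9-S4 drops to a single bond and C8-C7 drops to a double bond.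

Now we follow how the forecaster reasoned. The forecaster reasoned that C9 would be the electrophilic end of the dipole. It thought that the cyclopropyl group on C8 would stabilize partial positive character there. The forecaster expected the C9-C8 contact to be the shorter of the two at the saddle point, with O5-C7 the longer. The forecaster argued that a stiff alkyne would have to distort before reaching good overlap, and that this would push the barrier up. It reasoned that the reactive sulfine and its aryl group should pull the other way. The forecaster pictured both bonds clearly engaged and the alkyne only partly bent. It concluded that the transition state would be central.

Now to the calculation, and first to the kind of point we are standing on. The saddle point has a single imaginary frequency of 459i cm-1, and along the path the bonds change in one stage. Looking into that mode, of the stretching of the two forming bonds in the imaginary mode, C9-C8 makes up 48%, and of the stretching of the two forming bonds in the imaginary mode, O5-C7 makes up 52%.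

At the carbon-carbon contact the optimised structure has C9-C8 at 2.27 Å at the transition state, and the forecast of 2.20 Å for C9-C8 is 0.07 Å shorter than the calculated value and counts as a hit. O5-C7 at 2.07 Å is what the saddle point shows for the other new bond. The forecast of 2.35 Å for O5-C7 is 0.28 Å longer than the calculated value. The forecast that C9-C8 would be the shorter of the two contacts at the saddle point does not hold. The path closes with C9-C8 at 1.52 Å at the product end of the path and O5-C7 at 1.35 Å.

Charges are IAO charges and bond orders are Wiberg bond orders in the IAO basis, at B3LYP-D3(BJ)/def2-SVP. How far have the bonds come by the saddle point? The old bonds stand at a C9-S4 bond order of 1.28 at the transition state, a C8-C7 bond order of 2.44 and an O5-S4 bond order of 1.14. On the new bonds, the bond order of C9-C8 at the transition state, 0.31, and that of O5-C7, 0.34, are about the same. The two forming bonds have made 31% of their change in bond order on average at the transition state, and at the transition state, C9-C8 and O5-C7 are about equally far along. The calculation also reports a synchronicity of 0.99 at the transition state. The blind forecast that the transition state would be central does not hold: this is an early transition state.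

What of the flow of electrons between the partners? The gap from the HOMO of partner B to the LUMO of partner A at B3LYP-D3(BJ)/def2-SVP, 4.1 eV, is smaller than the gap from the HOMO of partner A to the LUMO of partner B at B3LYP-D3(BJ)/def2-SVP, 7.2 eV. Partner B has given up 0.06 e of charge at the transition state, and partner A has taken up 0.06 e of charge at the transition state.

Energies come next. For these, unless something else is named, an energy here is an electronic energy at PBE0-D3(BJ)/def2-TZVP on geometries from B3LYP-D3(BJ)/def2-SVP in the gas phase, and a barrier is counted from the complex of the two partners. Splitting the climb from the separated molecules into its parts, the 10.8 kcal/mol of electronic energy to distort partner A, the 10.0 kcal/mol of electronic energy to distort partner B and the electronic interaction energy of -10.7 kcal/mol between them add up to the barrier of 10.1 kcal/mol in electronic energy above the separated molecules at B3LYP-D3(BJ)/def2-SVP in the gas phase. Across the whole step the calculation has a reaction energy of -47.2 kcal/mol in electronic energy between the minima at the two ends of the path at PBE0-D3(BJ)/def2-TZVP//B3LYP-D3(BJ)/def2-SVP in the gas phase. For the climb from the complex, we arrive at a 21.6 kcal/mol barrier in electronic energy above the complex of the two partners at PBE0-D3(BJ)/def2-TZVP//B3LYP-D3(BJ)/def2-SVP in the gas phase. The blind forecast of 20.0 kcal/mol for the barrier in electronic energy above the complex of the two partners at PBE0-D3(BJ)/def2-TZVP//B3LYP-D3(BJ)/def2-SVP in the gas phase lies 1.6 kcal/mol under the calculated value and counts as a hit.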